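Look first at the groups on the reacting atoms in this step: `CC(C)(C)[C@@H:9](C)[C:5](=O)[CH:4]=[N+:6]=[N-:7]>>CC(C)(C)[C@@H:9](C)[CH:4]=[C:5]=O.[N:6]#[N:7]`. The step drawn here, read from left to right, is a Wolff rearrangement. What stands on the left? One molecule, a diazo ketone. Its C9 carries a hydrogen, a methyl group and a tert-butyl group, and its fourth bond goes to the carbonyl carbon C5. C5 holds the oxygen and is bonded on its other side to C4. C4 carries one hydrogen and the diazo unit, in which N6 has a formal positive charge and the terminal N7 a formal negative charge. What stands on the right? Two molecules, a ketene and molecular nitrogen, both drawn without formal charges. Which bonds are new? C9-C4 forms, so C4 now bears the carbon with the methyl and tert-butyl groups. Which bonds are gone? C9-C5 breaks, and C4-N6 breaks. What becomes of the two nitrogen atoms? N6-N7, drawn double on the left, is drawn triple on the right. And the two carbons of the ketene? C5-C4 rises to a double bond, and C5 now has only C4 and the oxygen as partners.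

A reaction energy is the difference between the separate, relaxed molecules of the two sides; both levels are run on one set of geometries, from B3LYP-D3(BJ)/def2-SVP; electronic energies in the gas phase are used throughout. This step's reaction energy reads -24.7 kcal/mol at B3LYP/def2-SVP and -21.3 kcal/mol at B3LYP-D3(BJ)/def2-SVP; the shift is +3.4 kcal/mol. For this class (110 counted steps), shifts run from +2.1 kcal/mol to +3.8 kcal/mol in eight cases of ten, with a median of +3.0 kcal/mol; this step is among those counted and lies inside that span. Given a further step of the class, the reaction energy at B3LYP-D3(BJ)/def2-SVP is estimated as the one at B3LYP/def2-SVP plus 3.0 kcal/mol, usually to within 0.9 kcal/mol, that span's farthest reach from its median; that margin is on the change of level alone. This step by the rule: -24.7 kcal/mol plus 3.0 kcal/mol comes to -21.7 kcal/mol; the calculation at B3LYP-D3(BJ)/def2-SVP has -21.3 kcal/mol, a gap of 0.4 kcal/mol, inside the margin.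

How often such an estimate holds was counted on some computed cases of the class; for further cases it may hold less often.

B3LYP-D3(BJ)/def2-SVP puts this step's reaction energy too high: on the same geometries ωB97M-V/def2-TZVP gives -32.8 kcal/mol.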